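What could the forecaster see, and what not? It saw the drawn structures of the substrate, the isopropyl radical and the product, and it saw the bonds that change. It saw no number from the calculation.

The reaction as drawn is `CO/N=C(\C(=O)N[C@H]1[C@@H]2N(C1=O)C(C(=O)[O-])=C(CS2)C[n+]1cs[c:7]([CH:1]=[CH2:9])c1C)c1nc(N)sc1.C[CH:2]C>>c1s[c:7]([CH:1][CH2:9][CH:2](C)C)c([n+]1CC1CS[C@H]2N(C([C@H]2NC(/C(c2csc(n2)N)=N\OC)=O)=O)C=1C([O-])=O)C`.

The change drawn is an attack of a carbon radical on the methylene carbon of a vinyl arene.

What do the structures show? The substrate carries a vinyl group at C7 of a five-membered ring, and that ring has a positive formal charge on its nitrogen. C1 is the vinyl carbon joined to C7, and C9 is the methylene end. The radical centre of the isopropyl radical is C2. C9-C2 forms, and C9-C1, a double bond in the substrate, becomes single. The product bears the unpaired electron on C1. The substrate also holds a carboxylate group with a negative formal charge.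

What barrier would a reader of these structures name? The forecaster reasoned that the isopropyl radical was strongly nucleophilic. It judged the vinyl group an electron-poor acceptor. The polar match should be good, with charge flowing from the radical toward the cationic ring. The forecaster thought the carboxylate would partly offset the ring charge. It expected the new radical at C1 to be delocalized into the ring and the step to be strongly exothermic. These factors should give an early transition state and a small intrinsic barrier. The forecaster assumed that weak contacts would hold the radical to the large substrate. Part of that stabilization should be lost at the oriented transition state, and that loss should add to the barrier.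

How long should the new bond be? The forecaster expected a long C9-C2 bond at an early transition state.

Now the calculation. Energies and coordinates come from OrbMol v2 (a neural network potential). Gas-phase electronic energy is meant, measured from the two partners' complex.

How high does the barrier lie? The computation gives a 4.7 kcal/mol barrier. The blind guess of 4.5 kcal/mol for the barrier proved 0.2 kcal/mol too low. One arrangement and conformer of the partners was followed, and a lower one is not ruled out.

What separates the two sides of the step? This step carries a -28.9 kcal/mol reaction energy, from the first minimum to the last.

Which lengths do the bonds around C1 take? The optimised structures show C9-C1 at 1.33 Å at the reactant end, C9-C1 at 1.36 Å in the transition state and C9-C1 at 1.49 Å at the path's product end. The neighbouring bond has C1-C7 measuring 1.46 Å at the reactant end, C1-C7 at 1.45 Å at the transition state and C1-C7 at 1.38 Å at the product end.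

What of the new bond itself? The computed structures have a C9-C2 separation of 1.55 Å at the end of the path and C9-C2 at 2.35 Å at the saddle point. The guess of 2.35 Å for C9-C2 turned out right to the printed digit. The potential was fitted to ωB97M-V with def2-TZVPD.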